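What do the drawn structures alone tell? In the methyl member, `C/[C:1]([C:6](=O)O)=[C:5](\N)[OH:2]`, C1 carries a methyl group and the carboxyl carbon C6, and it is doubly bonded to C5. C5 bears an amino group and the hydroxyl oxygen O2. The hydrogen member, `N/[C:5]([OH:2])=[CH:1]/[C:6](=O)O`, is the same molecule with a hydrogen on C1 in place of the methyl group. The whole change for the methyl member is `C/[C:1]([C:6](=O)O)=[C:5](\N)[OH:2]>>C[C:1]#[C:5]N.O=[C:6](O)[OH:2]`. C6-O2 forms, C6-C1 breaks and C5-O2 breaks. The four reacting atoms close a ring of four at the transition state, and the fragments are an aminoalkyne and carbonic acid. The varied group sits directly on C1, an atom that gives up a bond.

What would one say before any number is at hand? The forecaster reasoned that a methyl group would steady the alkene carbon of the reactant more than the carbon on its way to an alkyne. It thought that the barrier would therefore be greater with methyl. The forecaster argued that negative charge would gather on C1 as its bond to the carboxyl carbon gives way, and that a methyl group should be unfavourable for such charge. It expected the hydrogen member to have the easier climb, by a narrow margin.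

An energy is now needed, and its meaning has to be fixed beforehand: unless something else is named, an energy here is an electronic energy at ωB97M-V/def2-TZVP on geometries from B3LYP-D3(BJ)/def2-SVP in the gas phase, and a barrier is counted from the minimum at the reactant end of the path. On the order of the two barriers: the blind forecast that the hydrogen member would have the lower barrier does not hold: the barrier in electronic energy above the minimum at the reactant end of the path at ωB97M-V/def2-TZVP//B3LYP-D3(BJ)/def2-SVP in the gas phase for the hydrogen member, 96.2 kcal/mol, is higher than that for the methyl member, 89.2 kcal/mol. From one member to the other, the calculation gives that the barrier in electronic energy above the minimum at the reactant end of the path at ωB97M-V/def2-TZVP//B3LYP-D3(BJ)/def2-SVP in the gas phase of the methyl member lies 7.0 kcal/mol below that of the hydrogen member. On the size of the gap: the blind forecast of 2.0 kcal/mol for the gap by which the hydrogen member would lie below the other, both barriers taken in electronic energy above the minimum at the reactant end of the path at ωB97M-V/def2-TZVP//B3LYP-D3(BJ)/def2-SVP in the gas phase, came out 9.0 kcal/mol too large.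

How far has each bond come at the saddle point? A yardstick has to be named: the bond orders are of Wiberg's kind, in the IAO basis, at B3LYP-D3(BJ)/def2-SVP. The varied group stands on C1. The bond to ask about is C6-C1. The calculation finds that at the transition state of the methyl member, C6-O2 is further along than C6-C1, and at the transition state of the methyl member, C5-O2 is further along than C6-C1. For the other member, C6-O2 is further along than C6-C1 at the transition state of the hydrogen member, and at the transition state of the hydrogen member, C5-O2 is further along than C6-C1. Set side by side, the two members are about the same in the C6-O2 distance, the C6-C1 distance, the C5-O2 distance, the mean share of their change in bond order that the three forming and breaking bonds have made and the synchronicity, all at the transition state.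

Where does each step end? The calculation gives that the reaction energy in electronic energy between the minima at the two ends of the path at ωB97M-V/def2-TZVP//B3LYP-D3(BJ)/def2-SVP in the gas phase for the hydrogen member, 51.4 kcal/mol, is higher than that for the methyl member, 47.4 kcal/mol.

How do the two climbs look on the geometries' own footing? The calculation gives a barrier for the methyl member of 93.9 kcal/mol in electronic energy above the minimum at the reactant end of the path at B3LYP-D3(BJ)/def2-SVP in the gas phase. Beside it stands a barrier for the hydrogen member of 101.1 kcal/mol in electronic energy above the minimum at the reactant end of the path at B3LYP-D3(BJ)/def2-SVP in the gas phase.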